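In `C[Si](C)(C)[C@H:4]1[C:6](=O)[CH:7]=[C:5]1c1ncco1>>C[Si](C)(C)/[CH:4]=[C:5](\c1ncco1)[CH:7]=[C:6]=O`, one bond has to break, C6-C4, and none has to form. The step drawn here, read from left to right, is an electrocyclic ring opening of a cyclobutenone to a vinylketene. The four-membered ring of the reactant holds C4, C6, C7 and C5: C4 carries the trimethylsilyl group and one hydrogen, C6 is the carbonyl carbon, and C5 carries the oxazole ring and is doubly bonded to C7. Once C6-C4 breaks, the ring is gone, and the atoms form an open chain running from C4 through C5 and C7 to C6. In the drawn product, C5-C4 rises to a double bond, C7-C5 drops to a single bond, and C6-C7 rises to a double bond, which leaves C6 doubly bonded to both C7 and its oxygen.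

The saddle point of this step and the minima on both sides were optimised at B3LYP-D3(BJ)/def2-SVP in gas phase, and every further level below is a single point on those geometries. How high does the saddle point stand above the reactant, what is the energy balance between the two sides, and how far do these numbers differ from level to level? What follows is electronic energy at B3LYP-D3(BJ)/def2-SVP in the gas phase wherever nothing else is named, with each barrier counted from the reactant at its lowest located minimum. The step as drawn has a barrier in electronic energy above the reactant at its lowest located minimum at B3LYP-D3(BJ)/def2-SVP in the gas phase that comes to 24.9 kcal/mol. Its two sides are related by a reaction energy of -1.5 kcal/mol in electronic energy between the separate, relaxed molecules of the two sides at B3LYP-D3(BJ)/def2-SVP in the gas phase.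

The first comparison keeps the basis set and leaves out the dispersion term. On those geometries the step has a barrier in electronic energy above the reactant at its lowest located minimum at B3LYP/def2-SVP//B3LYP-D3(BJ)/def2-SVP in the gas phase that comes to 25.3 kcal/mol, and beside it stands a reaction energy of -1.5 kcal/mol in electronic energy between the separate, relaxed molecules of the two sides at B3LYP/def2-SVP//B3LYP-D3(BJ)/def2-SVP in the gas phase. At B3LYP-D3(BJ)/def2-SVP, in electronic energy, the D3(BJ) dispersion term moves the barrier, counted from the reactant at its lowest located minimum, by 0.4 kcal/mol, which counts as about the same.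

The second comparison keeps the functional with its dispersion term and exchanges the basis set. On the same geometries the step has a barrier in electronic energy above the reactant at its lowest located minimum at B3LYP-D3(BJ)/6-31G(d)//B3LYP-D3(BJ)/def2-SVP in the gas phase that comes to 25.1 kcal/mol, beside a reaction energy of -0.3 kcal/mol in electronic energy between the separate, relaxed molecules of the two sides at B3LYP-D3(BJ)/6-31G(d)//B3LYP-D3(BJ)/def2-SVP in the gas phase. Set against B3LYP-D3(BJ)/def2-SVP, B3LYP-D3(BJ)/6-31G(d)//B3LYP-D3(BJ)/def2-SVP moves the barrier, counted from the reactant at its lowest located minimum, by 0.1 kcal/mol, which counts as about the same, both in electronic energy in the gas phase.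

What do two different functionals give on the original basis set? First in line stands PBE0-D3(BJ)/def2-SVP. The step now has a barrier in electronic energy above the reactant at its lowest located minimum at PBE0-D3(BJ)/def2-SVP//B3LYP-D3(BJ)/def2-SVP in the gas phase that comes to 28.0 kcal/mol, beside a reaction energy of 3.4 kcal/mol in electronic energy between the separate, relaxed molecules of the two sides at PBE0-D3(BJ)/def2-SVP//B3LYP-D3(BJ)/def2-SVP in the gas phase. Set against B3LYP-D3(BJ)/def2-SVP, PBE0-D3(BJ)/def2-SVP//B3LYP-D3(BJ)/def2-SVP raises the barrier, counted from the reactant at its lowest located minimum, by 3.1 kcal/mol, both in electronic energy in the gas phase. Then comes ωB97X-D/def2-SVP. On the same geometries the step has a barrier in electronic energy above the reactant at its lowest located minimum at ωB97X-D/def2-SVP//B3LYP-D3(BJ)/def2-SVP in the gas phase that comes to 30.3 kcal/mol, next to a reaction energy of 3.4 kcal/mol in electronic energy between the separate, relaxed molecules of the two sides at ωB97X-D/def2-SVP//B3LYP-D3(BJ)/def2-SVP in the gas phase. Set against B3LYP-D3(BJ)/def2-SVP, ωB97X-D/def2-SVP//B3LYP-D3(BJ)/def2-SVP raises the barrier, counted from the reactant at its lowest located minimum, by 5.4 kcal/mol, both in electronic energy in the gas phase.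

The final level, M06-2X/6-311+G(d,p), exchanges functional and basis set at once. It assigns the step a barrier in electronic energy above the reactant at its lowest located minimum at M06-2X/6-311+G(d,p)//B3LYP-D3(BJ)/def2-SVP in the gas phase that comes to 27.5 kcal/mol, beside a reaction energy of -1.0 kcal/mol in electronic energy between the separate, relaxed molecules of the two sides at M06-2X/6-311+G(d,p)//B3LYP-D3(BJ)/def2-SVP in the gas phase. Set against B3LYP-D3(BJ)/def2-SVP, M06-2X/6-311+G(d,p)//B3LYP-D3(BJ)/def2-SVP raises the barrier, counted from the reactant at its lowest located minimum, by 2.6 kcal/mol, both in electronic energy in the gas phase.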